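The forecaster's first thought on seeing `COC(=O)[N-:3]/[N+:5](C)=[N:2]/C.CC(=O)O[CH:6]=[CH2:4]>>COC(=O)[N:3]1[N:5](C)[N:2](C)[C@@H:6](OC(C)=O)[CH2:4]1` would be of three nitrogens in a row closing onto the two carbons of an alkene. The step drawn here, read from left to right, is a 1,3-dipolar cycloaddition of an azimine to an alkene. Partner A is `C/[N:2]=[N+:5](\C)[N-:3]C(=O)OC`, which bears N2, N3 and N5, and partner B is `[CH2:4]=[CH:6]OC(C)=O`, which bears C4 and C6.

I take the atoms one at a time. N3 carries the negative formal charge and the methoxycarbonyl group. N5 is the middle nitrogen, formally positive, with a methyl group. N2 is the other end of the chain, also with a methyl group, and it is drawn double-bonded to N5. On the alkene, C6 bears the acetoxy group and C4 is the methylene end. Two bonds form: N2-C6 and N3-C4. N2-N5 drops to a single bond. C6-C4 drops to a single bond. The drawn product is a ring of five atoms: N3, N5, N2, C6 and C4, in that order around the ring, with C4 joined back to N3. Each ring nitrogen keeps its substituent. C6 keeps its acetoxy group. This path is the exo one, with the acetoxy group as the reference.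

Now the reasoning from the structures alone. The forecaster reasoned that the acetoxy oxygen would push electron density onto C4. It expected C4 to pair with N3, the more anionic end of the dipole. The forecaster expected N3-C4 to be the shorter of the two new bonds at the saddle point. N2-C6 should stay the longer one, with C6 the less favorable match for N2. For the height of the climb, the forecaster judged the azimine to be a stabilized dipole. It argued that the ester group on N3 would tame the nucleophilicity of that atom. It judged the alkene to be modestly activated. It expected a free energy penalty on top, for two molecules joining in one step. The forecaster expected a central transition state.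

Now the calculation. I want the saddle point itself. It has a single imaginary frequency of 365i cm-1. The path runs in one stage.

I start at the acetoxy carbon. The optimised structure has an N2-C6 distance of 2.15 Å at the transition state. The forecast of 2.32 Å for N2-C6 was 0.17 Å too long.

Next, the methylene end. The same structure has an N3-C4 distance of 2.10 Å. The forecast of 2.08 Å for N3-C4 was 0.02 Å too short, which counts as a hit. N3-C4 at the transition state, 2.10 Å, is shorter than N2-C6, 2.15 Å. For scale, the finished ring has an N2-C6 distance of 1.44 Å at the product end of the path and an N3-C4 distance of 1.47 Å.

How far have the bonds come? The bond orders are of Wiberg's kind, in the IAO basis and the charges are IAO charges, at B3LYP-D3(BJ)/def2-SVP. The saddle point has N2-C6 with a bond order of 0.37 at the transition state and N3-C4 with a bond order of 0.38. It also has C6-C4 with a bond order of 1.48, beside N2-N5 with a bond order of 1.31 and N5-N3 with a bond order of 1.22. N2-C6 has covered 35% of the way to its product bond order, and N3-C4 has covered 39% of the way to its product bond order. The two forming bonds have made 37% of their change in bond order on average. The blind forecast that the transition state would be central does not hold: the saddle point is early.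

I check the two new bonds against each other. At the transition state, N3-C4 and N2-C6 are about equally far along, with a synchronicity of 0.95 at the transition state. The motion over the saddle point is next. Of the stretching of the two forming bonds in the imaginary mode, N2-C6 makes up 42%.

Then the electrons. Partner A has taken up 0.05 e of charge at the transition state, and partner B has given up 0.05 e of charge at the transition state. The frontier orbitals of the partners come next. Partner A has the HOMO of partner A at -6.2 eV at B3LYP-D3(BJ)/def2-SVP and the LUMO of partner A at -1.3 eV at B3LYP-D3(BJ)/def2-SVP. Partner B has the HOMO of partner B at -7.0 eV at B3LYP-D3(BJ)/def2-SVP and the LUMO of partner B at -0.5 eV at B3LYP-D3(BJ)/def2-SVP. The gap from the HOMO of partner A to the LUMO of partner B at B3LYP-D3(BJ)/def2-SVP, 5.7 eV, and the gap from the HOMO of partner B to the LUMO of partner A at B3LYP-D3(BJ)/def2-SVP, 5.7 eV, are about the same.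

That leaves the energy. Unless something else is named, an energy here is a free energy (harmonic, 1 atm) at ωB97M-V/def2-TZVP on geometries from B3LYP-D3(BJ)/def2-SVP in the gas phase, and a barrier is counted from the separated molecules. Closing the ring comes with a reaction energy in free energy (harmonic, 1 atm) between the separate, relaxed molecules of the two sides at ωB97M-V/def2-TZVP//B3LYP-D3(BJ)/def2-SVP in the gas phase that comes to -29.8 kcal/mol. The climb comes out as a barrier in free energy (harmonic, 1 atm) above the separated molecules at ωB97M-V/def2-TZVP//B3LYP-D3(BJ)/def2-SVP in the gas phase that comes to 24.7 kcal/mol. The blind forecast of 28.0 kcal/mol for the barrier in free energy (harmonic, 1 atm) above the separated molecules at ωB97M-V/def2-TZVP//B3LYP-D3(BJ)/def2-SVP in the gas phase was 3.3 kcal/mol too high.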